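I start with the groups as drawn. The amino member is `C/[CH:1]=[N:9]\[CH:6](N)[CH:2](O)[OH:5]>>O[CH:2]=[O:5].C[CH2:1]/[N:9]=[CH:6]\N`. The hydrogen member starts from `C/[CH:1]=[N:9]\[CH2:6][CH:2](O)[OH:5]`. I compare the two. C6 carries the amino group in one and a plain hydrogen in the other. That is the one change. C6 is bonded to C2 and to N9. C2 holds two hydroxyl groups, and O5 belongs to one of them. H5 sits on O5. C1 is the imine carbon, and it carries a methyl group.

Now I read off what must happen. C1-H5 forms. O5-H5 breaks. C2-C6 breaks. C2-O5 rises to a double bond. C6-N9 rises to a double bond. C1-N9 drops to a single bond. The reacting atoms form a ring of six atoms. The varied group stands directly on C6, an atom that takes part in the bond changes.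

From the structures one would expect the amino group to matter. The forecaster reasoned that its lone pair would feed the forming double bond between C6 and N9. It reasoned that this donation should stabilize that partial double bond as C2-C6 stretched. The forecaster argued that the product would gain from delocalization across its two nitrogens, and that part of this gain should reach the barrier. The forecaster expected the amino member to have the lower barrier, and it guessed how wide the gap would be.

What follows is electronic energy at ωB97M-V/def2-TZVP on geometries from B3LYP-D3(BJ)/def2-SVP in the gas phase wherever nothing else is named, with each barrier counted from the minimum at the reactant end of the path. The blind forecast that the amino member would have the lower barrier does not hold: the barrier in electronic energy above the minimum at the reactant end of the path at ωB97M-V/def2-TZVP//B3LYP-D3(BJ)/def2-SVP in the gas phase for the amino member, 50.7 kcal/mol, is higher than that for the hydrogen member, 48.7 kcal/mol. The size of the gap: the blind forecast of 4.0 kcal/mol for the gap by which the amino member would lie below the other, both barriers taken in electronic energy above the minimum at the reactant end of the path at ωB97M-V/def2-TZVP//B3LYP-D3(BJ)/def2-SVP in the gas phase, came out 6.0 kcal/mol too large. Member against member, the barrier in electronic energy above the minimum at the reactant end of the path at ωB97M-V/def2-TZVP//B3LYP-D3(BJ)/def2-SVP in the gas phase of the amino member lies 2.0 kcal/mol above that of the hydrogen member.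

I look inside the two transition states now. Bond orders are Wiberg bond orders in the IAO basis and charges are IAO charges, at B3LYP-D3(BJ)/def2-SVP. I take C2-C6 here. It ends on the changed atom. C2-C6 at the transition state of the amino member, 2.17 Å, is longer than that bond at the transition state of the hydrogen member, 2.13 Å. Then I follow H5. At the carbon end of the transfer, C1-H5 at the transition state of the amino member, 1.50 Å, is longer than that bond at the transition state of the hydrogen member, 1.41 Å.

Does the transfer of H5 stay even in each member? At the transition state of the amino member, O5-H5 and C1-H5 are about equally far along, and at the transition state of the hydrogen member, O5-H5 and C1-H5 are about equally far along. Where does C2-C6 stand in the amino member? C2-C6 is further along than C1-H5 at the transition state of the amino member, and C2-C6 is further along than O5-H5 at the transition state of the amino member. And where on the path does the saddle point sit? The transition state is central in both members.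

I turn to the charges on the two ends of C2-C6. At the changed atom, the charge on C6 at the transition state of the amino member, 0.06 e, is more positive than that at the transition state of the hydrogen member, -0.20 e. At the other end, the charge on C2 at the transition state of the amino member, 0.28 e, is more negative than that at the transition state of the hydrogen member, 0.33 e. The atoms of the transfer get one line. The two members are about the same in the charge on H5, the charge on O5 and the charge on C1, all at the transition state.

Where does the step end? The reaction energy in electronic energy between the minima at the two ends of the path at ωB97M-V/def2-TZVP//B3LYP-D3(BJ)/def2-SVP in the gas phase for the amino member, -9.4 kcal/mol, is lower than that for the hydrogen member, 0.3 kcal/mol.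

One length remains, at the oxygen end of the transfer. O5-H5 at the transition state of the hydrogen member, 1.20 Å, is longer than that bond at the transition state of the amino member, 1.14 Å. Does this distance go along with the barrier here?

In this pair the lower barrier in electronic energy above the minimum at the reactant end of the path at ωB97M-V/def2-TZVP//B3LYP-D3(BJ)/def2-SVP in the gas phase goes with the longer O5-H5 distance at the transition state.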